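The groups on the reacting atoms can be read off the drawing: `C1COC([N+:1]([BH3-:3])=[CH2:2])O1>>C1COC([N:1]([BH2:3])[CH3:2])O1`. N1 bears three substituents: B3, the methylene carbon C2 joined to it by a double bond, and a ring carbon flanked by two oxygens. B3 carries three hydrogens, one of them H3. The formal positive charge stands on N1 and the formal negative charge on B3. The ring counts five atoms: two oxygens, the carbon between them and two methylene carbons. B3 and C2 are not bonded to each other; both are attached to N1, one atom apart. H3 passes from boron to carbon within this one molecule: the H3-C2 bond forms and the B3-H3 bond breaks. C2-N1 drops to a single bond. In the product, C2 is a methyl carbon on N1, B3 bears two hydrogens, and neither boron nor nitrogen has a formal charge.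

For this reaction's class there is a card (a summary in numbers, counted over reactions of one class), made from 37 reactions that we computed ourselves; as drawn, each is a hydride shift from boron to carbon in the Lewis adduct of a borane and an imine; without exception they start from the adduct of borane or dimethylborane and an imine of formaldehyde, and have their barrier counted from that adduct, not from the free reactants. At ωB97M-V/def2-TZVP//B3LYP-D3(BJ)/def2-SVP in the gas phase, all energies are electronic; a barrier counts from the minimum at the reactant end of the path. With 25.5 kcal/mol as their median, eight of ten of the card's barriers fall between 22.3 kcal/mol and 27.5 kcal/mol. Tried on its own members, each left out in turn, the median of the others misses the calculated barrier by 1.9 kcal/mol on the mean; 68% of these estimates lie within two kcal/mol. The estimate for this reaction is 25.6 kcal/mol: the median of the members beside it. This reaction's own calculation finds a barrier of 25.1 kcal/mol. This barrier lies inside the span in which eight of ten of the card's barriers lie. Estimate and calculation lie 0.5 kcal/mol apart, the estimate too high; on the mean the card errs by 1.9 kcal/mol, so this miss is the smaller. At the saddle point, H3-C2: between 1.89 Å and 2.07 Å in eight of ten of the card's reactions, 1.95 Å by the card's estimate, 2.08 Å in the calculation; B3-H3: between 1.25 Å and 1.27 Å in eight of ten of the card's reactions, 1.26 Å by the card's estimate, 1.25 Å in the calculation.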